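`CCO/[CH:8]=[CH:6]\[O:2][CH2:4]/[CH:3]=[CH:9]/C`

A: C8-C9 has to form and O2-C4 has to break. Around them, C6-O2 rises to a double bond and C4-C3 rises to a double bond, while C8-C6 and C3-C9 each drop to a single bond. The ethoxy member runs `CCO/[CH:8]=[CH:6]\[O:2][CH2:4]/[CH:3]=[CH:9]/C>>CCO[C@@H:8]([C@H:9](C)[CH:3]=[CH2:4])[CH:6]=[O:2]`, and the cyclopropyl member runs `C/[CH:9]=[CH:3]/[CH2:4][O:2]/[CH:6]=[CH:8]\C1CC1>>C[C@H:9]([CH:3]=[CH2:4])[C@H:8](C1CC1)[CH:6]=[O:2]`.

B: Where do the two differ?

A: In one group, the one on C8. The ethoxy group joins C8 through oxygen; the cyclopropyl group joins it through a carbon of a three-membered ring. Nothing else in the two reactants differs. C8 gains the new bond to C9, so the change sits directly on a reacting atom. C8 is also bonded to C6, which ends up as the aldehyde carbon.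

B: Then the questions are plain. How high is the barrier with each group? Does the group on C8 alter the new bond at that atom, the breaking bond at the other end of the ring, or both? What happens to the charge on C8 itself?

A: Take the barrier. What follows is electronic energy at ωB97M-V/def2-TZVP on geometries from B3LYP-D3(BJ)/def2-SVP in the gas phase wherever nothing else is named, with each barrier counted from the reactant at its lowest located minimum. On that footing, the calculation finds that going from the cyclopropyl member to the ethoxy member lowers the barrier in electronic energy above the reactant at its lowest located minimum at ωB97M-V/def2-TZVP//B3LYP-D3(BJ)/def2-SVP in the gas phase by 1.9 kcal/mol, from 36.0 kcal/mol to 34.1 kcal/mol.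

B: Now the two transition states. The group stands on C8, so I start with C8-C9. How long is it in each member?

A: Bond orders are Wiberg bond orders in the IAO basis and charges are IAO charges, at B3LYP-D3(BJ)/def2-SVP. The two members are about the same in the C8-C9 distance, the charge on O2, the charge on C4 and the charge on C9, all at the transition state.

B: That leaves C8 and the other end of the ring. What about O2-C4, the bond that breaks?

A: In the optimised structures, O2-C4 at the transition state of the ethoxy member, 2.13 Å, is longer than that bond at the transition state of the cyclopropyl member, 2.09 Å.

B: And within each member, how do the two bonds stand against each other?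

A: At the transition state of the cyclopropyl member, C8-C9 is less advanced than O2-C4, and at the transition state of the ethoxy member, O2-C4 is further along than C8-C9. Along the path, the transition state is central in both members.

B: What of C8, the atom that carries the group?

A: Computed for the two saddle points, the charge on C8 at the transition state of the cyclopropyl member, -0.17 e, is more negative than that at the transition state of the ethoxy member, 0.03 e.

B: Where does each step end?

A: In the calculation, the reaction energy in electronic energy between the separate, relaxed molecules of the two sides at ωB97M-V/def2-TZVP//B3LYP-D3(BJ)/def2-SVP in the gas phase for the ethoxy member, -17.6 kcal/mol, is lower than that for the cyclopropyl member, -15.5 kcal/mol.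

B: And what do the energies from the geometry optimisation say about the two barriers?

A: From that part of the calculation, the barrier in electronic energy above the reactant at its lowest located minimum at B3LYP-D3(BJ)/def2-SVP in the gas phase for the cyclopropyl member, 29.0 kcal/mol, is higher than that for the ethoxy member, 26.0 kcal/mol. Each member's transition state is a boat; the chair paths are not compared here.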